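Bonds to track in `C[N+:1](C)([O-:6])[CH2:2]/[CH:5]=[CH:7]/C=O>>C[N:1](C)[O:6][C@H:7](C=O)[CH:5]=[CH2:2]`: C7-O6 is the one to make, C2-N1 the one to break.

As drawn, from left to right, this step is a [2,3]-Meisenheimer rearrangement of an allylic amine oxide.

On the left stands one molecule, the amine oxide `C[N+:1](C)([O-:6])[CH2:2]/[CH:5]=[CH:7]/C=O`, with a formal plus charge on N1 and a formal minus charge on O6. Two methyl groups sit on N1, and C2 is a methylene carbon. The labelled atoms form an open chain, O6, N1, C2, C5, C7, with the carbon-carbon double bond drawn between C5 and C7 and an aldehyde group on C7. The new bond joins the two ends of that chain.

On the right stands one uncharged molecule, `[CH2:2]=[CH:5][C@@H:7](C=O)[O:6][N:1](C)C`. C7-C5 drops to a single bond and C5-C2 rises to a double bond, and C2 ends up as a terminal methylene carbon. C7 carries a hydrogen and the aldehyde group as well, and it is a stereocentre, drawn as one configuration. N1 is a neutral nitrogen with three single bonds.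

For both reaction energies the reactant side's energy is taken off the product side's: a difference between the reactant and the product, each at its lowest located minimum; throughout this class one molecule becomes another; the level is B3LYP-D3(BJ)/def2-SVP in the gas phase, for geometries and harmonic frequencies too; each species counts as an ideal gas at 1 atm, 298.15 K; what is called the entropy term is minus the temperature times the change of entropy: plus where entropy is lost, minus where it is gained. The electronic reaction energy of this step, -9.8 kcal/mol, becomes -11.7 kcal/mol in free energy: the correction amounts to -1.9 kcal/mol. By itself the entropy term is -1.2 kcal/mol: no molecule is gained or lost, so almost none of the free motion becomes vibration, or vibration free motion; beside the entropy term stands -0.7 kcal/mol of zero-point energy and thermal enthalpy. Leaving the class aside and counting all 17,607 computed steps in which one molecule becomes another, none larger than 26 non-hydrogen atoms, the correction has a median of +0.1 kcal/mol, and four in five lie between -1.6 kcal/mol and +3.1 kcal/mol; for any such step of a class not counted here the rule by the count of molecules lets the electronic reaction energy stand as the estimate; margin 3.0 kcal/mol. In this one class 91 steps are counted: median correction -1.8 kcal/mol, four fifths of them between -2.5 kcal/mol and -1.0 kcal/mol; this step lies inside that range. With the class known, take 1.8 kcal/mol off a further step's electronic reaction energy to get the one in free energy, with a margin of 0.8 kcal/mol, and at least four in five of the counted corrections lie that near the median; neither margin says how accurate a reaction energy is at this level: each measures the spread of the correction. Worked on this step, the rule by the count of molecules keeps -9.8 kcal/mol; the calculation has -11.7 kcal/mol; the two lie 1.9 kcal/mol apart, inside the count's margin of 3.0 kcal/mol. Worked with the class's median, -9.8 kcal/mol less 1.8 kcal/mol comes to -11.6 kcal/mol, which lies 0.1 kcal/mol from the computed -11.7 kcal/mol, inside the class's margin of 0.8 kcal/mol; on this step the class's rule is the closer of the two.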